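First thought on seeing `[H]/N=[C:2](/C)[O:4][CH:3]1C[CH2:1]1` next to `[H]/N=[C:2](/C)[CH2:1]C[CH:3]=[O:4]`: the forecaster pictured one step in which C2 would migrate from O4 to C1 as the three-membered ring opens. The forecaster reasoned that the oxygen on C3 should help the ring bond to cleave, and that this help would keep the cost beneath that of a plain homolysis. The forecaster thought that the energy stored in the small ring would be given back in the product. The forecaster argued that shifting a carbon centre while two single bonds break at once should be costly all the same, and it reasoned that the barrier would therefore be high. On the look of the transition state, the forecaster expected the release of energy to pull it toward the reactant side, but it reasoned that the need to close the new carbon-carbon bond while both old bonds give way would balance this. The guess was therefore a central transition state. The forecaster expected stretched, partial distances for the forming carbon-carbon bond and for the breaking carbon-oxygen bond.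

What I can read off the drawings myself, for later. In the reactant O4 links C2, which carries the imine nitrogen and a methyl group, to the ring carbon C3. C1 is a methylene of the three-membered ring. Between the two drawings C2-C1 forms, C3-C1 breaks and C2-O4 breaks. O4-C3 rises to a double bond, giving the aldehyde in the product. The four reacting atoms C1, C2, O4 and C3 make a ring of four atoms at the transition state.

Bond orders (Wiberg, IAO basis) and IAO charges are ours, at B3LYP-D3(BJ)/def2-SVP on the geometries of the data set of Grambow, Pattanaik and Green, as is any energy named at that level. The saddle point and the energies at B97-D3/def2-mSVP are that set's own: electronic energies in the gas phase, each side as the set optimised it. The set checked that the motion of the imaginary mode fits the bonds that change, and it reports no path followed down from the saddle point.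

Now the geometry. For reference, the calculation gives a C2-O4 distance of 1.39 Å in the reactant and a C3-C1 distance of 1.50 Å. The saddle point then shows C2-C1 at 2.26 Å and C3-C1 at 1.81 Å and C2-O4 at 1.99 Å at the transition state. The new bond is complete with a C2-C1 distance of 1.53 Å in the product.

Next question: how far has each bond come in bond order? On the shares: C2-C1 has made 28% of its change in bond order at the transition state, and C3-C1 has made 51% of its change in bond order. For the carbon-oxygen bond, C2-O4 has made 73% of its change in bond order. On the two breaking bonds: at the transition state, C2-O4 is further along than C3-C1. The bond that turns into the carbonyl shows a bond order of 1.26 for O4-C3 at the transition state. As an overall figure, on average the three forming and breaking bonds stand at 51% of their change in bond order, and the calculation adds a synchronicity of 0.78 at the transition state.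

A quick look at where the charge sits. The calculation gives O4 with a charge of -0.35 e in the reactant, against O4 with a charge of -0.55 e at the transition state. At the migrating carbon it gives C2 with a charge of 0.35 e in the reactant and C2 with a charge of 0.35 e at the transition state.

Then the energies. The calculation gives a barrier above the reactant that comes to 65.1 kcal/mol. For the whole step it gives a reaction energy that comes to -15.9 kcal/mol. The way back has an 81.0 kcal/mol reverse barrier above the product.

Verdicts, item by item. On the forming bond: the blind forecast of 2.20 Å for C2-C1 at the transition state came out 0.06 Å too short, which counts as a hit. On the breaking carbon-oxygen bond: the forecast of 1.90 Å for C2-O4 came out 0.09 Å too short, which counts as a hit. On the position of the transition state: the blind forecast that the transition state would be central holds: the transition state is central. On the barrier: the blind forecast of 45.0 kcal/mol for the barrier came out 20.1 kcal/mol too low.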